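Question: how does `CC(=O)OOCN` break up into `C=[O+][O-]` and `CC(N)=O`, in what sequence do the bonds change, and how high is the barrier?

Start with the drawn structure, `C[C:6](=O)[O:3][O:1][CH2:8][NH2:7]`. C6 is a carbonyl carbon that carries a methyl group, a doubly bonded oxygen and the peroxide oxygen O3. O3 is bonded to O1, O1 to the methylene carbon C8, and C8 to the amino nitrogen N7. The chain C6, O3, O1, C8, N7 counts five atoms, so a new bond between its two ends closes a ring of five atoms at the transition state. In the products N7 sits on C6 as an amide nitrogen. The fragment O3, O1, C8 leaves with a negative formal charge on O3 and a positive one on O1. Three bonds must therefore change as drawn. C6-N7 forms. C6-O3 breaks. C8-N7 breaks. Besides these, C8-O1 rises to a double bond.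

From the structures alone a forecaster expected the attack of the nitrogen on the carbonyl carbon to come first. The forecaster reasoned that an amine adds to an ester carbonyl with the new bond to nitrogen made before the acyl oxygen lets go. It reasoned that the fragmentation would come after the addition, so that C6-N7 should change before C8-N7. The forecaster pictured two stages through a single transition state, with the addition expected first and the collapse into fragments expected afterwards. The forecaster judged that the transition state would be central. The forecaster argued that the barrier should be raised by a weak nucleophile, a small ring and a product of high energy.

Now follow the path from the reactant end. Two conventions are needed: energies are given in electronic energy at B3LYP-D3(BJ)/def2-SVP in the gas phase, unless something else is named, and a barrier is counted from the minimum at the reactant end of the path, and the bond orders are of Wiberg's kind, in the IAO basis.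

Look at the carbonyl carbon in the middle of the stretch, where both of its changing bonds and the bond from nitrogen to the methylene carbon can be read side by side: 49% into the stretch of the path in which the bonds change, the electronic energy at B3LYP-D3(BJ)/def2-SVP in the gas phase stands at 39.4 kcal/mol above the minimum at the reactant end of the path; C6-N7 is 1.64 Å long (bond order 0.67), C6-O3 is 1.91 Å long (0.44), C8-N7 is 1.52 Å long (0.89). For the two bonds at the carbonyl carbon the calculation finds that along the path C6-O3 and C6-N7 change together. On the number of stages: the blind forecast that the path would run in two stages does not hold: along the path the bonds change in one stage.

What remains to ask about is the bond that ties nitrogen to the methylene carbon. On the sequence: the forecast that C6-N7 would change before C8-N7 along the path holds: along the path C8-N7 lags behind C6-N7.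

Where is the top of the climb? The calculation answers that the transition state lies at 72% of the stretch of the path in which the bonds change. On its position: the blind forecast that the transition state would be central does not hold: judged by how far the bond changes have come, the transition state is late.

How high is it? For the path itself the calculation gives a barrier of 50.2 kcal/mol in electronic energy above the minimum at the reactant end of the path at B3LYP-D3(BJ)/def2-SVP in the gas phase. For the same climb the calculation also gives a barrier of 52.5 kcal/mol in electronic energy above the minimum at the reactant end of the path at ωB97M-V/def2-TZVP//B3LYP-D3(BJ)/def2-SVP in the gas phase. On the height: the blind forecast of 36.0 kcal/mol for the barrier in electronic energy above the minimum at the reactant end of the path at B3LYP-D3(BJ)/def2-SVP in the gas phase came out 14.2 kcal/mol too low.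

Finally, look at the end of the stretch, where the amide and the fragment of O3, O1 and C8 can be inspected as separate pieces: 100% into the stretch of the path in which the bonds change, the electronic energy at B3LYP-D3(BJ)/def2-SVP in the gas phase stands at 44.1 kcal/mol above the minimum at the reactant end of the path; C6-N7 is 1.39 Å long (bond order 1.15), C6-O3 is 2.75 Å long (0.02), C8-N7 is 2.68 Å long (0.06).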